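The bonds that have to change in `COC(OC)/C(C)=[C:2]1\[CH2:4][C:5](=O)[O:9]1>>COC(OC)C(C)=[C:2]=[CH2:4].O=[C:5]=[O:9]` are C4-C5 and O9-C2, which break, and C4-C2 and C5-O9, which rise to double bonds. The step drawn here, read from left to right, is a loss of carbon dioxide from a 4-alkylidene beta-lactone to an allene. The reactant holds a four-membered ring of C2, C4, C5 and O9. C5 is the carbonyl carbon of the lactone: it carries an oxygen atom outside the ring by a double bond, and it is joined by single bonds to the ring oxygen O9 and to C4. C4 is a methylene carbon with two hydrogens, set between C5 and C2. O9 links C5 to C2. C2 bears no hydrogen; besides its ring bonds to C4 and O9, it has a double bond to an unlabelled carbon outside the ring. That alkene carbon carries a methyl group and a dimethoxymethyl group, whose central carbon holds two methoxy groups and one hydrogen. These two groups stand on none of the bonds that change, and every hydrogen stays on its carbon. Breaking C4-C5 and O9-C2 opens the ring at two places and splits the molecule into two fragments. In the allene, C2 bears two double bonds, one to the carbon with the methyl and dimethoxymethyl groups and one to C4, which is now a methylene end. C5 and O9 leave as carbon dioxide, in which C5 bears two double bonds, one of them to O9. Counted from the reactant at its lowest located minimum: electronic energies, gas phase, geometries from B3LYP-D3(BJ)/def2-SVP throughout. This step's barrier is 46.8 kcal/mol at B3LYP-D3(BJ)/def2-SVP and 42.8 kcal/mol at B3LYP-D3(BJ)/def2-TZVP: it moves by -4.0 kcal/mol. That move has a median of -3.7 kcal/mol in its class (39 steps computed alike) and runs from -4.1 kcal/mol to -3.1 kcal/mol in eight of ten: this step lies inside that span. In eight of ten or more of these steps the class's median, added to the barrier at B3LYP-D3(BJ)/def2-SVP, gave the barrier at B3LYP-D3(BJ)/def2-TZVP to within 0.6 kcal/mol: on a next step of the class computed alike allow for that much. For this step too the sum came within the allowance: 43.1 kcal/mol, 0.3 kcal/mol from its barrier at B3LYP-D3(BJ)/def2-TZVP; taken as it is, the barrier at B3LYP-D3(BJ)/def2-SVP misses that at B3LYP-D3(BJ)/def2-TZVP by 4.0 kcal/mol; this step is one of the 39 steps counted. On the same geometries the more reliable ωB97M-V/def2-TZVP gives this step a barrier of 50.9 kcal/mol.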